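In the reactant `[CH2:3]=[CH:1]/[CH:4]=[CH:7]/COC[C:9](=[CH2:5])CC#N`, C9 carries a cyanomethyl group and a methylene that leads through the ether oxygen and a second methylene to C7. C9 is doubly bonded to C5, a methylene end with no substituent. C7 carries the other end of that tether and is doubly bonded to C4. C4 is joined by a single bond to C1, and C1 is doubly bonded to C3, a second methylene end. The four carbons C7, C4, C1 and C3 thus make up a conjugated diene, and C9 and C5 make up the alkene that adds across its ends. In the product `N#CC[C@@:9]12[CH2:5][CH2:3][CH:1]=[CH:4][C@@H:7]1COC2` a six-membered carbon ring is fused to a five-membered ring that holds the oxygen. Two bonds form, C3-C5 and C7-C9. C1-C4 rises to a double bond, and C3-C1, C4-C7 and C5-C9 each drop to a single bond. C9 ends up bonded to four carbons.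

From these structures one would expect an intramolecular Diels-Alder cycloaddition. Both new bonds should form in one cyclic transition state with no intermediate, so the path should run in one stage. The forecaster reasoned that the alkene was unactivated. It argued that a methylene insulated the cyano group from the double bond. It concluded that the reaction would be close to a neutral cycloaddition. The short tether and the quaternary centre forming at C9 should each add to the cost, so the barrier should lie somewhat above that of an activated cycloaddition. The forecaster reasoned that bonding at the more substituted pair C7 and C9 would lag, and it expected C3-C5 to form earlier along the path. With an unactivated alkene and moderately exothermic ring formation, the transition state should be central between reactant and product.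

The path itself comes next. What follows is electronic energy at B3LYP-D3(BJ)/def2-SVP in the gas phase wherever nothing else is named, with each barrier counted from the minimum at the reactant end of the path. The bond orders are of Wiberg's kind, in the IAO basis. The pairs of atoms to watch along it are C3 with C5 and C7 with C9. At 24% of the stretch of the path in which the bonds change the electronic energy at B3LYP-D3(BJ)/def2-SVP in the gas phase is 14.1 kcal/mol above the minimum at the reactant end of the path, with C3-C5 at 2.43 Å (bond order 0.17), C7-C9 at 2.51 Å (0.12).

The next thing to locate is the saddle point. The transition state comes at 44% of the stretch of the path in which the bonds change. The blind forecast that the transition state would be central does not hold: judged by how far the bond changes have come, the transition state is early. How high does the saddle stand? The calculation gives an 18.0 kcal/mol barrier in electronic energy above the minimum at the reactant end of the path at B3LYP-D3(BJ)/def2-SVP in the gas phase. Beside it stands a 22.6 kcal/mol barrier in electronic energy above the minimum at the reactant end of the path at ωB97M-V/def2-TZVP//B3LYP-D3(BJ)/def2-SVP in the gas phase. For the height, the blind forecast of 27.0 kcal/mol for the barrier in electronic energy above the minimum at the reactant end of the path at B3LYP-D3(BJ)/def2-SVP in the gas phase was 9.0 kcal/mol too high.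

Do the two new bonds change together or one after the other? C3-C5 reaches half of its change at 50% of the stretch of the path in which the bonds change, and C7-C9 reaches half of its change at 56% of that stretch. The blind forecast that C3-C5 would change before C7-C9 along the path has the numbers leaning in its favour: they put C3-C5 ahead, though not by enough on every measure for a firm call. As to the form of the path, the forecast that the path would run in one stage holds: the path runs in one stage.

The last place to look is the end of the stretch, at the two new bonds of the ring. At 99% of the stretch of the path in which the bonds change the electronic energy at B3LYP-D3(BJ)/def2-SVP in the gas phase is 25.0 kcal/mol below the minimum at the reactant end of the path, with C3-C5 at 1.59 Å (bond order 0.98), C7-C9 at 1.74 Å (0.89).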